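Two bonds have to form and two double bonds have to drop to single bonds. One molecule is `CC/[CH:7]=[N+:8](/C)[O-:6]`, with a double bond between C7 and N8 and a formally negative oxygen, O6, on the formally positive nitrogen. C7 also carries an ethyl group and a hydrogen, and N8 carries a methyl group. The other molecule is `N#C[C:9](C#N)=[CH2:3]`, with a double bond between C3, a methylene end, and C9, the carbon that carries both cyano groups. C7 and O6 are the two atoms that take up new bonds, and C3 and C9 are the atoms they bond to.

That pairing can go two ways. On the substituted carbon at carbon path, C7-C9 forms and O6-C3 forms, while C7-N8 drops to a single bond and C9-C3 drops to a single bond. The ring that closes is `CC[C@@H:7]1[N:8](C)[O:6][CH2:3][C:9]1(C#N)C#N`, where the carbon with the two cyano groups is bound to C7 and the methylene carbon is bound to oxygen.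

On the substituted carbon at oxygen path the pairing is crossed: C7-C3 forms and O6-C9 forms, while C7-N8 drops to a single bond and C3-C9 drops to a single bond. Here the ring is `CC[C@@H:7]1[CH2:3][C:9](C#N)(C#N)[O:6][N:8]1C`, with the two cyano groups on the carbon bound to oxygen and the methylene carbon bound to C7. Both rings hold the same five atoms, C7, N8, O6, C3 and C9, joined in a different order.

What is open at this fork? How do the two new bonds of each path stand at its transition state, how high does each transition state lie, and what goes along with that height?

For the state of the bonds, the bond orders are of Wiberg's kind, in the IAO basis, at B3LYP-D3(BJ)/def2-SVP. On the substituted carbon at carbon path the new bonds are C7-C9 and O6-C3. Which of the two has come further at the saddle point? In the calculation, C7-C9 stands at 22% of its change in bond order at the transition state of the substituted carbon at carbon path, and O6-C3 stands at 67% of its change in bond order. Set against each other, at the transition state of the substituted carbon at carbon path, C7-C9 is less advanced than O6-C3.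

On the substituted carbon at oxygen path the new bonds are C7-C3 and O6-C9, and the same question comes up. The optimised structure has this answer: C7-C3 stands at 48% of its change in bond order at the transition state of the substituted carbon at oxygen path, and O6-C9 stands at 19% of its change in bond order. Set against each other, at the transition state of the substituted carbon at oxygen path, O6-C9 is less advanced than C7-C3.

How high do the two transition states lie? For the energies, the level is ωB97M-V/def2-TZVP//B3LYP-D3(BJ)/def2-SVP in the gas phase and the energies are given in electronic energy, unless something else is named; a barrier is counted from the separated molecules. The computed barriers are these: from the substituted carbon at carbon path to the substituted carbon at oxygen path the barrier in electronic energy above the separated molecules at ωB97M-V/def2-TZVP//B3LYP-D3(BJ)/def2-SVP in the gas phase goes up by 7.1 kcal/mol, from -1.5 kcal/mol to 5.6 kcal/mol. Between the two, the substituted carbon at carbon path is favoured over the substituted carbon at oxygen path, of the paths computed.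

There is a second pair of barriers to set beside these. The barrier in electronic energy above the separated molecules at B3LYP-D3(BJ)/def2-SVP in the gas phase on the substituted carbon at oxygen path, -1.4 kcal/mol, is higher than that on the substituted carbon at carbon path, -4.4 kcal/mol.

And the two rings themselves, what does each path come to at its end? In the calculation, the reaction energy in electronic energy between the separate, relaxed molecules of the two sides at ωB97M-V/def2-TZVP//B3LYP-D3(BJ)/def2-SVP in the gas phase on the substituted carbon at carbon path, -29.6 kcal/mol, is lower than that on the substituted carbon at oxygen path, -27.7 kcal/mol.

Back to the saddle points, one question at a time. Where does each of them stand on its way from the two molecules to the ring? The transition state of the substituted carbon at carbon path is central, and the transition state of the substituted carbon at oxygen path is early.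

How do the two new bonds of each path stand relative to one another? The synchronicity at the transition state of the substituted carbon at carbon path, 0.49, is smaller than that at the transition state of the substituted carbon at oxygen path, 0.56.

And how far have the two new bonds come on average? The mean share of their change in bond order that the two forming bonds have made at the transition state of the substituted carbon at oxygen path, 34%, is smaller than that at the transition state of the substituted carbon at carbon path, 44%.

Does the barrier go along with the mean share of the change in bond order in this pair?

In this pair the lower barrier in electronic energy above the separated molecules at ωB97M-V/def2-TZVP//B3LYP-D3(BJ)/def2-SVP in the gas phase goes with the larger mean share of their change in bond order that the two forming bonds have made at the transition state.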